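The trifluoromethyl member is drawn as `C[Se@:5](=[O:2])[C:3](C)(CCC(F)(F)F)[CH3:8]>>C[Se:5][OH:2].C[C:3](CCC(F)(F)F)=[CH2:8]`, and the cyclopropyl member as `C[Se@:5](=[O:2])[C:3](C)(CCC1CC1)[CH3:8]>>C[Se:5][OH:2].C[C:3](CCC1CC1)=[CH2:8]`. As drawn, from left to right, either reaction is a selenoxide syn elimination.

In the trifluoromethyl member and the cyclopropyl member alike, the reacting atoms and their bonding are the same. Each starting molecule is a selenoxide, `C[Se@:5](=[O:2])[C:3](C)([CH3:8])CCC(F)(F)F` in the trifluoromethyl member and `C[Se@:5](=[O:2])[C:3](C)([CH3:8])CCC1CC1` in the cyclopropyl member. Its selenium atom Se5 carries a methyl group, the doubly bonded oxygen O2 and the quaternary carbon C3. Besides Se5, C3 bears the methyl carbon C8, a second methyl group and a chain of two methylene groups. In both reactions, H8 passes from C8 to O2. The H8-O2 bond forms, the H8-C8 bond breaks and the C3-Se5 bond breaks, all in the same step, and C8-C3 rises to a double bond while Se5-O2 drops to a single bond. The one group that differs stands at the end of the chain: a trifluoromethyl group in the trifluoromethyl member, a cyclopropyl ring in the cyclopropyl member. It is attached to neither a reacting atom nor a neighbour of one, and two methylene groups lie between it and C3. Both reactions give the same selenenic acid, `C[Se]O`. The alkene partner is `C=C(C)CCC(F)(F)F` in the trifluoromethyl member and `C=C(C)CCC1CC1` in the cyclopropyl member.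

No structure is optimised anew for either level: the geometries are those of B3LYP-D3(BJ)/def2-SVP; the zero of both barriers is the reactant at its lowest located minimum; a gap is called only where it is larger than 1.0 kcal/mol; the barriers are given in electronic energy, in the gas phase. At B3LYP-D3(BJ)/def2-SVP the barrier is 18.1 kcal/mol for the trifluoromethyl member and 16.6 kcal/mol for the cyclopropyl member: the cyclopropyl member has the lower barrier, by 1.5 kcal/mol. At B3LYP-D3(BJ)/def2-TZVP the calculation gives 20.2 kcal/mol for the trifluoromethyl member and 19.2 kcal/mol for the cyclopropyl member; with 1.0 kcal/mol between the two, the barriers are too close to call. The change from B3LYP-D3(BJ)/def2-SVP to B3LYP-D3(BJ)/def2-TZVP moves the trifluoromethyl member's barrier by +2.1 kcal/mol and the cyclopropyl member's by +2.6 kcal/mol; the cyclopropyl member's barrier less the trifluoromethyl member's makes a gap of -1.5 kcal/mol before the change and of -1.0 kcal/mol after, a move of 0.5 kcal/mol. Among 76 counted pairs that 74 reactions of the class form, by size, the median move is 2.5 kcal/mol for a barrier and 0.6 kcal/mol for a gap, and eight gaps of ten move by 1.2 kcal/mol or less; of the 50 pairs with a called gap at B3LYP-D3(BJ)/def2-SVP the order is the same at B3LYP-D3(BJ)/def2-TZVP for 37, the other way round for none and too close to call for 13; this pair is one of those counted. For a further pair of this class, carry the gap over from B3LYP-D3(BJ)/def2-SVP to B3LYP-D3(BJ)/def2-TZVP unchanged and allow 1.2 kcal/mol, which covers eight cases of ten; the barriers themselves move at least twice as far: 2.5 kcal/mol in the median against 0.6 kcal/mol; these numbers are on the change of level alone, not on how true either level is. For this pair the gap's move is 0.5 kcal/mol: within the 1.2 kcal/mol that covers eight cases of ten; the order of the two is called at B3LYP-D3(BJ)/def2-SVP and too close to call at B3LYP-D3(BJ)/def2-TZVP.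

How often such an estimate holds was counted on some computed cases of the class; for further cases it may hold less often.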